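We begin with the bonds that have to be made and broken, and the drawing on the board is this: `C1CC([N+:9]([CH-:1][CH:2]=[CH2:5])=[CH2:4])C1>>C1CC([N:9]2[CH:1]=[CH:2][CH2:5][CH2:4]2)C1`. One bond forms, C4-C5, and the drawing has none that breaks. On the left, N9 bears the formal positive charge and has three neighbours: the cyclobutyl ring, the methylene carbon C4 through a double bond, and C1 through a single bond. C1 bears the formal negative charge and is joined to C2, and C2 is joined to the methylene carbon C5 through a double bond. The atoms run in a line from C4 through N9, C1 and C2 to C5. C4-C5 joins the two ends of that line, so a ring closes.

The drawing on the right redraws other bonds as well. N9-C4 drops to a single bond, C2-C5 drops to a single bond, and C1-C2 rises to a double bond. Both formal charges are gone on the right, and the cyclobutyl ring stays on N9. The product `C1=CN(C2CCC2)CC1` holds a five-membered ring with one nitrogen in it.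

As drawn, from left to right, this step is a 1,5-electrocyclisation of a C-vinyl azomethine ylide.

Now we follow the atoms along the path from the left-hand structure to the right-hand one, and we need to agree on our terms. The bond orders are of Wiberg's kind, in the IAO basis. Barriers are counted from the minimum at the reactant end of the path; unless something else is named they are given in electronic energy, in the gas phase, at B3LYP-D3(BJ)/def2-SVP.

We watch C4 and C5, the two ends of the line. 2% into the stretch of the path in which the bonds change, the electronic energy at B3LYP-D3(BJ)/def2-SVP in the gas phase stands at 5.7 kcal/mol above the minimum at the reactant end of the path; C4-C5 is 2.80 Å long (bond order 0.23).

Where does the transition state lie? The transition state comes at 35% of the stretch of the path in which the bonds change.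

How high does the saddle point stand? The calculation gives a barrier of 10.5 kcal/mol in electronic energy above the minimum at the reactant end of the path at B3LYP-D3(BJ)/def2-SVP in the gas phase, and beside it stands a barrier of 9.2 kcal/mol in electronic energy above the minimum at the reactant end of the path at ωB97M-V/def2-TZVP//B3LYP-D3(BJ)/def2-SVP in the gas phase.

How long is C4-C5 at the saddle point, and what is its bond order? 35% into the stretch of the path in which the bonds change, the electronic energy at B3LYP-D3(BJ)/def2-SVP in the gas phase stands at 10.5 kcal/mol above the minimum at the reactant end of the path; C4-C5 is 2.46 Å long (bond order 0.45).

How far has the bond change come at that point? Judged by how far the bond change has come at the transition state, 32% (under 40% early, over 60% late), the transition state is early; the per cent of the stretch says where it lies on the way, which is another measure. Along the path the bonds change in one stage.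

At which point of the stretch does C4-C5 stand midway through its change? C4-C5 is half changed at 48% of the stretch of the path in which the bonds change.

We stay with C4-C5 and look at its length and bond order once again. 97% into the stretch of the path in which the bonds change, the electronic energy at B3LYP-D3(BJ)/def2-SVP in the gas phase stands at 24.3 kcal/mol below the minimum at the reactant end of the path; C4-C5 is 1.76 Å long (bond order 0.96). At 97% of that stretch the path is not yet at its end: the energy there lies 12.6 kcal/mol above the minimum at the product end of the path. In the calculation, the step as a whole has a reaction energy in electronic energy between the minima at the two ends of the path at B3LYP-D3(BJ)/def2-SVP in the gas phase that comes to -36.9 kcal/mol.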